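`C[CH3:8].C[C-:1]=[N+:3]=[N:2]N`

As drawn, a methyl group sits on C8, a second methyl group on C1 and an amino group on N2: `C[CH3:8].C[C-:1]=[N+:3]=[N:2]N>>C/[C:1](=[N:3]/[NH:2]N)[CH2:8]C`. In this step a carbon-carbon bond forms, a hydrogen-nitrogen bond forms, a carbon-hydrogen bond breaks and a nitrogen-nitrogen double bond becomes a single bond; the steps of its class, steps that start from two molecules, taken from a public data set and computed anew, all share this pattern of bonds between the same elements. The sorting looks at the changing bonds and at which of them share an atom, at nothing beyond in the molecules; the members hold up to 9 non-hydrogen atoms. One molecule is ethane, in which C8 bears H8, two further hydrogens and the other methyl group. The second molecule holds C1, N3 and N2 in a row joined by two double bonds. C1 carries the formal negative charge and no hydrogen. N3, the central atom of the row, carries the formal positive charge. N2 also carries no hydrogen, and its amino group continues the chain of nitrogens to a third nitrogen atom. The C8-H8 bond breaks and the N2-H8 bond forms, with H8 common to both. The C8-C1 bond forms, joining the two molecules at carbon, with C8 common to it and to C8-H8. N2-N3 drops to a single bond. The product is drawn without formal charges: C1 now bears an ethyl group through the new C8-C1 bond, and N2 bears the former H8 through the new N2-H8 bond. Both barriers count from the separated molecules, at B3LYP-D3(BJ)/def2-SVP in the gas phase, with geometries and harmonic frequencies of that level; in this class two molecules meet at the saddle point. At absolute zero the vibrations still hold energy, the zero-point energy; its change up to the saddle point corrects the electronic barrier. -1.5 kcal/mol: that is the correction of this step, whose barrier is 34.8 kcal/mol in electronic energy and 33.3 kcal/mol with zero-point energy. The class is counted over 36 steps: their median correction is -1.1 kcal/mol, and four in five of them fall between -2.0 kcal/mol and -0.4 kcal/mol; the step told here lies inside that range. On a further step of the class take 1.1 kcal/mol off the electronic barrier and keep a margin of 0.9 kcal/mol: that held in at least four of five counted steps. 34.8 kcal/mol less 1.1 kcal/mol leaves 33.7 kcal/mol; computed: 33.3 kcal/mol; the gap, 0.4 kcal/mol, lies inside the margin.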